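As drawn in `C/[CH:4]=[CH:7]/C(=[OH+])/[CH:2]=[CH:1]/Cl>>C[C@@H:4]1[CH+:7]C(O)=[CH:2][C@H:1]1Cl`, a methyl group sits on C4 and a chlorine atom on C1, and these two carbons stand at the ends of the chain that reacts.

As drawn, from left to right, this step is a Nazarov cyclisation.

The reactant is an open-chain cation. Its backbone runs from the methyl group through C4, C7, a central carbon, C2 and C1 to the chlorine. C4 and C7 share one double bond, and C2 and C1 share another. The central carbon carries no label and stands between the two double bonds, bonded directly to C7 and to C2. It is double-bonded to an oxygen that bears one hydrogen, and the formal positive charge rests on that oxygen. C7 and C2 each bear one hydrogen and no other substituent. C4 bears one hydrogen beside its methyl group, and C1 bears one hydrogen beside its chlorine.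

One bond forms in this step: C4-C1 closes a five-membered ring of C4, C7, the central carbon, C2 and C1. C4-C7 drops to a single bond, and C2-C1 drops to a single bond. In the product, the central carbon holds a hydroxyl group and a double bond to C2, and the formal positive charge stands on C7. C4 and C1 are now ring carbons with four single bonds each, and each is drawn with a defined configuration. No atom enters or leaves, and each side carries a single positive charge.

On geometries from B3LYP-D3(BJ)/def2-SVP throughout: electronic energies in the gas phase, with barriers from the reactant at its lowest located minimum.

Between B3LYP/def2-SVP and B3LYP-D3(BJ)/def2-SVP this step's barrier moves by -1.9 kcal/mol: from 28.8 kcal/mol to 26.9 kcal/mol.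

Over 133 steps of the class, computed alike, that change has a median of -1.4 kcal/mol; its middle eight tenths run from -2.2 kcal/mol to -0.6 kcal/mol: this step lies inside that span.

For a next step of this class computed alike: add the class's median to the barrier at B3LYP/def2-SVP and allow for 0.8 kcal/mol: in eight of ten or more of these steps the sum lay that near the barrier at B3LYP-D3(BJ)/def2-SVP.

For this step too the sum came within the allowance: 27.4 kcal/mol, 0.5 kcal/mol from its barrier at B3LYP-D3(BJ)/def2-SVP; with nothing added the two barriers lie 1.9 kcal/mol apart; this step is one of the 133 steps counted.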